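In `C/[CH:9]=[CH:1]/[CH:4]=[CH:5]/CO` two double bonds, C9-C1 and C4-C5, are joined through the single bond C1-C4. A methyl group sits on C9 and a hydroxymethyl group on C5, so each outer carbon of this four-carbon stretch bears one substituent beside its hydrogen. In `CCOC(=O)[C:3]#[CH:6]` the triple bond C3-C6 has an ester group on C3, attached through the carbonyl carbon, while C6 carries a hydrogen. The step as drawn is `C/[CH:9]=[CH:1]/[CH:4]=[CH:5]/CO.CCOC(=O)[C:3]#[CH:6]>>CCOC(=O)[C:3]1=[CH:6][C@H:5](CO)[CH:4]=[CH:1][C@@H:9]1C`. Two bonds form, C9-C3 and C5-C6. The carbon bearing the methyl group is thus joined to the carbon bearing the ester group, and the carbon bearing the hydroxymethyl group to the carbon bearing the hydrogen. C1-C4 rises to a double bond, C9-C1 and C4-C5 each drop to a single bond, and the triple bond C3-C6 drops to a double bond.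

As drawn, from left to right, this step is a Diels-Alder reaction with an alkyne as the dienophile. Turning an acyl group about its bond to the alkyne carbon can give more than one saddle point, and only one of them is given here, so its barrier is not shown to be the lowest; in a check of twelve reactions of ester and ketone alkynes (b3lyp-d3bj with def2-svp, three starts each, one group turned) two or three were found, the next about as high as the lowest on ten.

Several questions remain open. How high is the saddle point of this step above the starting molecules? How does that number move when other levels of theory are applied to one and the same set of structures? What does a continuum solvent do to it? And where does the step end? Every barrier quoted for this step belongs to a single saddle point, so the word needs a convention. As the baseline, energies are given in electronic energy at ωB97M-V/def2-TZVP//B3LYP-D3(BJ)/def2-SVP in the gas phase and a barrier is counted from the separated molecules, unless something else is named. In the calculation, the step has a barrier that comes to 19.4 kcal/mol above the separated molecules, in electronic energy at ωB97M-V/def2-TZVP//B3LYP-D3(BJ)/def2-SVP in the gas phase.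

The level of theory is the first thing to vary, with the geometries held fixed. One set of structures, the saddle point and the minima on both sides as optimised at B3LYP-D3(BJ)/def2-SVP, gives a barrier in electronic energy above the separated molecules in the gas phase of 12.0 kcal/mol at B3LYP-D3(BJ)/def2-SVP, 21.3 kcal/mol at B3LYP/6-31G(d), 13.0 kcal/mol at PBE0-D3(BJ)/def2-TZVP, 16.7 kcal/mol at ωB97X-D/def2-SVP and 19.4 kcal/mol at ωB97M-V/def2-TZVP. Two of the differences from the level of the geometries are spelled out next. Going from B3LYP-D3(BJ)/def2-SVP to B3LYP/6-31G(d)//B3LYP-D3(BJ)/def2-SVP, in electronic energy in the gas phase, raises the barrier, counted from the separated molecules, by 9.3 kcal/mol. Against the same reference, going from B3LYP-D3(BJ)/def2-SVP to ωB97X-D/def2-SVP//B3LYP-D3(BJ)/def2-SVP, in electronic energy in the gas phase, raises the barrier, counted from the separated molecules, by 4.7 kcal/mol.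

Two solvents, each with two continuum models, complete the comparison. The barrier, counted from the separated molecules, moves by 0.3 kcal/mol on the way from the gas phase into a conductor-like polarizable continuum model of acetonitrile, at B3LYP-D3(BJ)/def2-SVP, in electronic energy: the two values count as about the same. With the second model of that solvent, the barrier, counted from the separated molecules, moves by 0.3 kcal/mol on the way from the gas phase into the SMD (solvation model based on density) continuum model of acetonitrile, at B3LYP-D3(BJ)/def2-SVP, in electronic energy: the two values count as about the same. For the other solvent, the barrier, counted from the separated molecules, moves by 0.3 kcal/mol on the way from the gas phase into a conductor-like polarizable continuum model of toluene, at B3LYP-D3(BJ)/def2-SVP, in electronic energy: the two values count as about the same. With its second model, the barrier, counted from the separated molecules, moves by 0.8 kcal/mol on the way from the gas phase into the SMD (solvation model based on density) continuum model of toluene, at B3LYP-D3(BJ)/def2-SVP, in electronic energy: the two values count as about the same.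

That leaves the end of the path. The product `CCOC(=O)[C:3]1=[CH:6][C@H:5](CO)[CH:4]=[CH:1][C@@H:9]1C` holds a ring of six carbons with the double bonds C3-C6 and C1-C4; the ester group stands on C3, the hydroxymethyl group on C5 and the methyl group on C9, and C5 and C9 are now stereocentres with the configurations drawn. The step has a reaction energy of -66.7 kcal/mol between the minima at the two ends of the path, in electronic energy at ωB97M-V/def2-TZVP//B3LYP-D3(BJ)/def2-SVP in the gas phase. The step shows a reaction energy of -67.0 kcal/mol between the minima at the two ends of the path, in electronic energy at B3LYP-D3(BJ)/def2-SVP in the gas phase.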